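What sits on the reacting atoms? Here is the step as drawn: `C[C:3]([O:8][C@@H:1](Oc1ccccc1)[CH:6]=[CH2:7])=[CH2:2]>>C[C:3](=[O:8])[CH2:2][CH2:7]/[CH:6]=[CH:1]/Oc1ccccc1`. C1 bears a phenoxy group and a vinyl group made of C6 and C7, and it is bonded to O8. C3 bears a methyl group, is bonded to O8 as well, and carries the methylene carbon C2 at its double bond. Which bonds have to change? C2-C7 forms and O8-C1 breaks. C3-O8 rises to a double bond, and so does C1-C6. C2-C3 drops to a single bond, and so does C6-C7. The product is a ketone at C3, with the phenoxy group still on C1.

As drawn, from left to right, this step is a Claisen-type [3,3]-sigmatropic rearrangement of an allyl vinyl or allyl aryl ether, sulfide or amine.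

What barrier should such a step have? The forecaster reasoned that C1 would carry partial positive character with O8-C1 opening. It reasoned that the phenoxy oxygen should stabilize that charge strongly. The forecaster concluded that the step should have a clearly lower barrier than an unsubstituted allyl vinyl ether.

And the energy of the whole step? The forecaster argued that a carbon-oxygen double bond replacing a carbon-carbon double bond should bring a large gain. It expected the methyl ketone to be a good carbonyl. The forecaster reasoned that losing the carbon with two oxygens and gaining the enol ether should roughly cancel. It concluded that the step should be clearly downhill.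

What has to be fixed before any number means anything? The kind of energy and the starting point. Here, unless the sentence names something else, read every energy as electronic energy at ωB97M-V/def2-TZVP on geometries from B3LYP-D3(BJ)/def2-SVP in the gas phase and every barrier as measured from the reactant at its lowest located minimum.

The saddle point has C2, C3, O8, C1, C6 and C7 in a ring of six atoms, chair in shape. How high does it stand? The calculation arrives at a barrier that comes to 30.1 kcal/mol in electronic energy above the reactant at its lowest located minimum at ωB97M-V/def2-TZVP//B3LYP-D3(BJ)/def2-SVP in the gas phase. The blind forecast of 22.0 kcal/mol for the barrier in electronic energy above the reactant at its lowest located minimum at ωB97M-V/def2-TZVP//B3LYP-D3(BJ)/def2-SVP in the gas phase turned out 8.1 kcal/mol too low.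

From where else can the count start? The minimum at the reactant end of the path is a starting point of its own. Counted from there, the step has a barrier that comes to 26.2 kcal/mol in electronic energy above the minimum at the reactant end of the path at ωB97M-V/def2-TZVP//B3LYP-D3(BJ)/def2-SVP in the gas phase.

What happens to the number on the same geometries at other levels? With the saddle point and the minima on both sides kept as optimised at B3LYP-D3(BJ)/def2-SVP, the barrier in electronic energy above the reactant at its lowest located minimum in the gas phase comes to 22.9 kcal/mol at B3LYP-D3(BJ)/def2-SVP, 23.4 kcal/mol at B3LYP/6-31G(d), 30.9 kcal/mol at M06-2X/6-31G(d), 31.0 kcal/mol at M06-2X/def2-TZVP and 30.1 kcal/mol at ωB97M-V/def2-TZVP. How far does each stand from the level of the geometries? With B3LYP-D3(BJ)/def2-SVP as the reference, B3LYP/6-31G(d)//B3LYP-D3(BJ)/def2-SVP moves the barrier, counted from the reactant at its lowest located minimum, by no more than 0.5 kcal/mol, in electronic energy in the gas phase: the two values count as about the same. A sceptic asks next about the other two: with B3LYP-D3(BJ)/def2-SVP as the reference, M06-2X/6-31G(d)//B3LYP-D3(BJ)/def2-SVP gives a barrier, counted from the reactant at its lowest located minimum, that is 8.0 kcal/mol higher, in electronic energy in the gas phase. Then, with B3LYP-D3(BJ)/def2-SVP as the reference, M06-2X/def2-TZVP//B3LYP-D3(BJ)/def2-SVP gives a barrier, counted from the reactant at its lowest located minimum, that is 8.1 kcal/mol higher, in electronic energy in the gas phase.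

Where does the step lead? The path has a reaction energy that comes to -19.8 kcal/mol in electronic energy between the minima at the two ends of the path at ωB97M-V/def2-TZVP//B3LYP-D3(BJ)/def2-SVP in the gas phase. It also has a reaction energy that comes to -21.3 kcal/mol in electronic energy between the minima at the two ends of the path at B3LYP-D3(BJ)/def2-SVP in the gas phase. The step shows a reaction energy that comes to -18.2 kcal/mol in electronic energy between the reactant and the product, each at its lowest located minimum at ωB97M-V/def2-TZVP//B3LYP-D3(BJ)/def2-SVP in the gas phase. The blind forecast of -20.0 kcal/mol for the reaction energy in electronic energy between the reactant and the product, each at its lowest located minimum at ωB97M-V/def2-TZVP//B3LYP-D3(BJ)/def2-SVP in the gas phase turned out 1.8 kcal/mol too low, which counts as a hit.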